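The propyl member: `CCC[C-:4]([C:5](C)=[CH2:7])[N+:9](C)=[CH2:3]>>CCC[C:4]1=[C:5](C)[CH2:7][CH2:3][N:9]1C`. The 3-fluorophenyl member: `C[C:5](=[CH2:7])[C-:4](c1cccc(F)c1)[N+:9](C)=[CH2:3]>>C[C:5]1=[C:4](c2cccc(F)c2)[N:9](C)[CH2:3][CH2:7]1`. Each of the two reactions drawn here, read from left to right, is a 1,5-electrocyclisation of a C-vinyl azomethine ylide.

Both reactants share one chain of five atoms: the methylene carbon C3, doubly bonded to N9; N9, which carries a methyl group and the formal positive charge; C4, which carries the formal negative charge; C5, which carries a methyl group; and the methylene carbon C7, doubly bonded to C5. The two ends of this chain are the atoms that join: C3-C7 forms, and it is the one new bond in either reaction. No bond breaks outright. In the same step N9-C3 drops to a single bond, C5-C7 drops to a single bond, and C4-C5 rises to a double bond. The one group that differs stands on C4, the middle atom of the chain: a propyl group in the propyl member, and in the 3-fluorophenyl member a benzene ring with fluorine meta to its link to C4. C4 gains no new neighbour; it is one end of C4-C5, and it lies two bonds from C3 and two bonds from C7. Each product holds a five-membered ring and is a neutral dihydropyrrole. Its ring runs N9, C3, C7, C5, C4, with the varied group on C4.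

The barriers are given at B3LYP-D3(BJ)/def2-SVP, in the gas phase, all of them; at 1.0 kcal/mol or less a gap counts as too close to call; the geometries come from B3LYP-D3(BJ)/def2-SVP for both kinds of energy, the harmonic frequencies from the same level; either member's barrier starts from the reactant at its lowest located minimum; a free energy here means 298.15 K and an ideal gas at 1 atm for every molecule. For the propyl member the barrier in electronic energy is 8.8 kcal/mol, for the 3-fluorophenyl member it is 11.0 kcal/mol; between the two lies a gap of 2.2 kcal/mol, the propyl member being the lower. In free energy the calculation gives 8.6 kcal/mol for the propyl member and 11.1 kcal/mol for the 3-fluorophenyl member: the propyl member has the lower barrier, by 2.5 kcal/mol. The propyl member's barrier moves by -0.2 kcal/mol from electronic energy to free energy, the 3-fluorophenyl member's by +0.1 kcal/mol: the gap (the 3-fluorophenyl member's barrier less the propyl member's) goes from +2.2 kcal/mol to +2.5 kcal/mol and so moves by 0.3 kcal/mol. Taking the counted pairs of the class together, 169 pairs of 127 reactions, the median size of a barrier's move is 0.3 kcal/mol, that of a gap's move 0.3 kcal/mol; 0.5 kcal/mol or less is the move of eight gaps in ten; of the 86 pairs whose gap is called in electronic energy, the order in free energy is the same in 82, the reverse in none and too close to call in 4; the class's count takes in this pair too. Should a further pair of this class come up, the gap in electronic energy carries over to free energy as it is, within 0.5 kcal/mol in eight cases of ten; a barrier by itself moves by 0.3 kcal/mol in the median, no further than a gap (0.3 kcal/mol); these numbers leave aside how near the harmonic treatment comes to the truth. This pair's own move of the gap, 0.3 kcal/mol, lies within the 0.5 kcal/mol that covers eight cases of ten; and the order stands: the lower barrier is the propyl member's in electronic energy and in free energy.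

How often such an estimate holds was counted on some computed cases of the class; for further cases it may hold less often.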